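Student: How does the five-membered ring of `C[C@H:5]1[CH2:6][NH:1]C(=O)O1` open to `[CH-]=[NH+]C(=O)OCC`, and what happens to the migrating hydrogen on the way?

Tutor: Begin with the bonds. C5-H6 forms, C6-H6 breaks and C5-C6 breaks. With labels the whole change is written `C[C@@H:5]1OC(=O)[NH:1][CH2:6]1>>C[CH2:5]OC(=O)[NH+:1]=[CH-:6]`. Let me read that with you atom by atom.

In the reactant, C5 is the ring carbon that carries the methyl group and is bonded to the ring oxygen. C6 is its neighbour in the ring, a methylene carbon bonded to N1, and H6 is one of the two hydrogens on C6. N1 in turn is bonded to the carbonyl carbon, which is bonded to the ring oxygen, and that closes the ring of five atoms.

Now the product. The ring is gone, and an open chain is left. C5 has become the methylene carbon of an ethyl group that still hangs on the oxygen. C6 keeps a single hydrogen and is drawn with a formal negative charge. N1 is drawn with a formal positive charge, and the bond between N1 and C6 is drawn double. So H6 moves from one carbon to the carbon next to it while the link between those two carbons is given up. The three reacting atoms, C5, C6 and H6, form a ring of three atoms in the transition state.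

That leaves open questions. Where on the path does the transition state lie? How high is the barrier? How far has each of the three bonds changed at a given point?

Two conventions are needed. For everything about bonding, the bond orders are of Wiberg's kind, in the IAO basis and the charges are IAO charges. For the energies, barriers are counted from the minimum at the reactant end of the path; unless something else is named they are given in electronic energy, in the gas phase, at B3LYP-D3(BJ)/def2-SVP.

Now walk along the path from the reactant end. Look at H6 and ask how close it has come to C5, how firmly C6 still holds it, and what is left between the two carbons. At this level, 26% into the stretch of the path in which the bonds change, the energy at B3LYP-D3(BJ)/def2-SVP stands at 82.9 kcal/mol; C5-H6 is 1.64 Å long (bond order 0.14), C6-H6 is 1.14 Å long (0.80), C5-C6 is 2.18 Å long (0.67).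

Where is the top? The calculation places it so that the transition state comes at 41% of the stretch of the path in which the bonds change, and this is a central transition state. As for the course as a whole, the path runs in one stage.

How far along do the single bonds reach their midpoints? For the carbon-carbon link, C5-C6 is half changed at 36% of the stretch of the path in which the bonds change. For the two bonds to hydrogen, C5-H6 is half changed at 41% of that stretch, and C6-H6 is half changed at 41% of that stretch.

How high is the top, then? The path's own level gives a barrier of 90.4 kcal/mol in electronic energy above the minimum at the reactant end of the path at B3LYP-D3(BJ)/def2-SVP in the gas phase, and beside it stands a barrier of 93.1 kcal/mol in electronic energy above the minimum at the reactant end of the path at ωB97M-V/def2-TZVP//B3LYP-D3(BJ)/def2-SVP in the gas phase.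

Last, go to the product end of the stretch. Look at the same three distances again: H6 to its new carbon, H6 to its old carbon, and the gap between the two carbons that once were ring neighbours. Look also at where the energy stands there. At this level, 97% into the stretch of the path in which the bonds change, the energy at B3LYP-D3(BJ)/def2-SVP stands at 78.4 kcal/mol; C5-H6 is 1.10 Å long (bond order 0.88), C6-H6 is 1.88 Å long (0.06), C5-C6 is 2.69 Å long (0.04).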